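Question: for the step `c1ccc([CH:7]=[N+:5]=[N-:1])cc1.C[C:9]#[C:3]c1ccoc1>>C[C:9]1=[C:3](c2ccoc2)[C@H:7](c2ccccc2)[N:5]=[N:1]1`, which numbers can be quoted as "the barrier", and what does each one count?

Answer: two bonds form, C7-C3 and N1-C9. C7-N5 drops to a single bond, and C3-C9 drops to a double bond. The drawn product holds a five-membered ring of C9, C3, C7, N5 and N1, with the methyl group on C9, the furan ring on C3 and the phenyl ring on C7. As drawn, from left to right, this step is a 1,3-dipolar cycloaddition of a diazo compound to an alkyne.

One saddle point lies between the two reactants and this ring. How high is it, and above what? From which starting point is it counted, and at which level of theory?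

Unless something else is named, barriers are counted from the separated molecules and given in electronic energy, in the gas phase, at ωB97M-V/def2-TZVP//B3LYP-D3(BJ)/def2-SVP. On that footing the step has a barrier that comes to 17.5 kcal/mol in electronic energy above the separated molecules at ωB97M-V/def2-TZVP//B3LYP-D3(BJ)/def2-SVP in the gas phase.

The two partners also meet in a complex, and that minimum at the reactant end of the path is a starting point of its own. Counted from there, the step has a barrier that comes to 24.0 kcal/mol in electronic energy above the complex of the two partners at ωB97M-V/def2-TZVP//B3LYP-D3(BJ)/def2-SVP in the gas phase. How far apart do the two starting points lie at the level of the geometries? Counted from the complex of the two partners the barrier in electronic energy at B3LYP-D3(BJ)/def2-SVP in the gas phase is 8.3 kcal/mol higher than counted from the separated molecules. The depth of the complex is no sharp number here: in a double-zeta basis close partners borrow each other's basis functions, and that lowers both the complex and the transition state by a few kcal/mol against the separated molecules.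

The level of theory comes next, with the structures held fixed. Level after level on the same structures (the saddle point and the minima on both sides, from B3LYP-D3(BJ)/def2-SVP), the barrier in electronic energy above the separated molecules in the gas phase reads 14.2 kcal/mol at B3LYP-D3(BJ)/def2-SVP, 12.4 kcal/mol at B3LYP-D3(BJ)/6-31G(d), 17.3 kcal/mol at ωB97X-D/def2-SVP and 17.5 kcal/mol at ωB97M-V/def2-TZVP. Keep the functional and swap the basis set: set against B3LYP-D3(BJ)/def2-SVP, B3LYP-D3(BJ)/6-31G(d)//B3LYP-D3(BJ)/def2-SVP lowers the barrier, counted from the separated molecules, by 1.8 kcal/mol; both barriers are in electronic energy in the gas phase. Keep the basis set and swap the functional: set against B3LYP-D3(BJ)/def2-SVP, ωB97X-D/def2-SVP//B3LYP-D3(BJ)/def2-SVP raises the barrier, counted from the separated molecules, by 3.1 kcal/mol; both barriers are in electronic energy in the gas phase.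

Where does the step lead? The path ends with a -41.6 kcal/mol reaction energy in electronic energy between the minima at the two ends of the path at B3LYP-D3(BJ)/def2-SVP in the gas phase. The same path shows a -47.2 kcal/mol reaction energy in electronic energy between the minima at the two ends of the path at ωB97M-V/def2-TZVP//B3LYP-D3(BJ)/def2-SVP in the gas phase.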